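`[cH:4]1[cH:1][n:2][n:8][cH:10][n:7]1.C[CH:9]=[CH2:3]>>C[C@@H:9]1[C@@H:10]2[N:8]=[N:2][C@@H:1]([CH:4]=[N:7]2)[CH2:3]1`

`[cH:4]1[cH:1][n:2][n:8][cH:10][n:7]1.[CH2:3]=[CH2:9]>>[CH:4]1=[N:7][C@@H:10]2[N:8]=[N:2][C@H:1]1[CH2:3][CH2:9]2`

Taken from left to right as drawn, each of the two reactions is a Diels-Alder reaction of an azine with an alkene or allene.

The single change: C9 carries a methyl group in the methyl member and a hydrogen in the hydrogen member. The left-hand side of each reaction holds the same six-membered azine ring, with C4, C1, N2, N8, C10 and N7 in that order around it. Beside it stands an alkene with the double bond C3-C9: propene in the methyl member, ethene in the hydrogen member. The right-hand side is one molecule with two new bonds: C1-C3 forms and C10-C9 forms. No pair of atoms loses its bond entirely. C3-C9 drops to a single bond, and so do C1-N2, N8-C10, C4-C1 and C10-N7. N2-N8 rises to a double bond, as does C4-N7. C1 and C10 are now bridgeheads, joined by three two-atom bridges: N2-N8, C4-N7 and C3-C9. The methyl group stands on C9 on both sides, directly on an atom whose bonds change; on the right-hand side that atom is bonded to C10 and C3.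

The structures of reactants and products were optimised once, in the gas phase, and both media use them; for both members the reaction energy is taken between the separate, relaxed molecules of the two sides, right-hand side less left-hand side; the four reaction energies are electronic energies, computed at B3LYP-D3(BJ)/def2-SVP; a difference of 1.0 kcal/mol or less is too close to call; above that, the lower reaction energy is the more negative or less positive one. Taken in the gas phase, the reaction energy is -16.1 kcal/mol in the methyl member's case and -18.0 kcal/mol in the hydrogen member's; the two differ by 1.9 kcal/mol, with the hydrogen member the lower. In a conductor-like polarizable continuum model of acetonitrile, -15.2 kcal/mol is computed as the reaction energy of the methyl member, -17.3 kcal/mol as that of the hydrogen member; the two differ by 2.1 kcal/mol, with the hydrogen member the lower. Run the hydrogen member's reaction forwards and the methyl member's backwards, on paper: the energy of that exchange is the hydrogen member's reaction energy less the methyl member's. Between the gas phase and the conductor-like model of acetonitrile the shifts in reaction energy are +0.9 kcal/mol for the methyl member, +0.7 kcal/mol for the hydrogen member: the difference goes from -1.9 kcal/mol to -2.1 kcal/mol, a change of 0.2 kcal/mol. In this class, where 319 pairs of 277 reactions are counted, the median sizes are 1.5 kcal/mol for the shift of a reaction energy and 0.7 kcal/mol for the change of a difference; in eight pairs out of ten the change stays at 1.3 kcal/mol or less; 233 pairs can be ranked in the gas phase, and in the conductor-like model of acetonitrile the ranking is unchanged in 207, reversed in none and lost, as too close, in 26; this pair is one of the pairs counted for the class. On a further pair from this class, no correction is applied: the difference in the gas phase is taken over in the conductor-like model of acetonitrile, and eight times out of ten that misses by 1.3 kcal/mol or less; of the 233 ranked pairs the ranking survives in 207; single reaction energies are shifted at least twice as much, 1.5 kcal/mol against 0.7 kcal/mol in the median; the 1.3 kcal/mol reflects how the differences scatter, not how accurate the continuum model is. In this pair the difference changes by 0.2 kcal/mol, within the rule's 1.3 kcal/mol; in the gas phase as in the conductor-like model of acetonitrile, the lower reaction energy belongs to the hydrogen member.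

How often such an estimate holds was counted on some computed cases of the class; for further cases it may hold less often.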